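Notes on one change. Both substrates, `[CH2:8]=[CH:3][C@H:1]([O:5][C:7](=[CH2:6])C)c1ccco1` and `[CH2:8]=[CH:3][C@H:1]([O:5][C:7](=[CH2:6])C)C1CCC1`, carry the same reacting chain. C6 and C7 are the vinyl end, with a methyl group on C7; O5 bridges C7 and C1; C3 and C8 are the allyl double bond. C1 bears a hydrogen, C3 and the group that varies. That group is 2-furyl in one member and cyclobutyl in the other. C1 is an atom that loses a bond: O5-C1 breaks while C6-C8 forms. C7-O5 rises to a double bond and C1-C3 rises to a double bond, while C6-C7 and C3-C8 drop to single bonds. The six reacting atoms make a ring at the transition state, a boat in both members. In both products the varied group stands on the alkene carbon C1.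

From the structures the forecaster reasoned that C1 would become partly positive as its bond to O5 stretched. It expected the 2-furyl ring to donate electron density to C1 and to conjugate with the emerging double bond. It argued that the cyclobutyl group could donate only weakly and could not conjugate at all. The forecaster concluded that the 2-furyl member would have the lower barrier, and it guessed a size for the gap.

Energies now. The level is ωB97M-V/def2-TZVP//B3LYP-D3(BJ)/def2-SVP in the gas phase and the energies are given in electronic energy, unless something else is named; a barrier is counted from the reactant at its lowest located minimum. The blind forecast that the 2-furyl member would have the lower barrier holds: the barrier in electronic energy above the reactant at its lowest located minimum at ωB97M-V/def2-TZVP//B3LYP-D3(BJ)/def2-SVP in the gas phase for the 2-furyl member, 30.7 kcal/mol, is lower than that for the cyclobutyl member, 34.2 kcal/mol. On the gap, the blind forecast of 3.0 kcal/mol for the gap by which the 2-furyl member would lie below the other, both barriers taken in electronic energy above the reactant at its lowest located minimum at ωB97M-V/def2-TZVP//B3LYP-D3(BJ)/def2-SVP in the gas phase, came out 0.5 kcal/mol too small, which counts as a hit. Read from one member to the other, the barrier in electronic energy above the reactant at its lowest located minimum at ωB97M-V/def2-TZVP//B3LYP-D3(BJ)/def2-SVP in the gas phase of the cyclobutyl member lies 3.5 kcal/mol above that of the 2-furyl member.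

Next, into each transition state. Charges are IAO charges and bond orders are Wiberg bond orders in the IAO basis, at B3LYP-D3(BJ)/def2-SVP. The varied group stands on C1, and O5-C1 is the bond that C1 loses. How does O5-C1 stand against C6-C8? O5-C1 is further along than C6-C8 at the transition state of the 2-furyl member, and O5-C1 is further along than C6-C8 at the transition state of the cyclobutyl member. The two members are about the same in the mean share of their change in bond order that the two forming and breaking bonds have made, the charge on C6, the charge on O5 and the charge on C8, all at the transition state.

How evenly do the bonds change? Here the synchronicity at the transition state of the 2-furyl member, 0.47, is smaller than that at the transition state of the cyclobutyl member, 0.63. And the atom that carries the group? On that atom, the charge on C1 at the transition state of the cyclobutyl member, 0.03 e, is more positive than that at the transition state of the 2-furyl member, -0.01 e.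

Where does each step end? At the product side, the reaction energy in electronic energy between the separate, relaxed molecules of the two sides at ωB97M-V/def2-TZVP//B3LYP-D3(BJ)/def2-SVP in the gas phase for the 2-furyl member, -25.0 kcal/mol, is lower than that for the cyclobutyl member, -18.9 kcal/mol.

Last pair of barriers for these notes: the barrier in electronic energy above the reactant at its lowest located minimum at B3LYP-D3(BJ)/def2-SVP in the gas phase for the cyclobutyl member, 27.5 kcal/mol, is higher than that for the 2-furyl member, 21.7 kcal/mol.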